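What is "the barrier" of this step, when one saddle point can be quoted as several correct numbers? In `C[CH2:9][OH:6].COC(OC)[C:5](C(F)F)=[O:7]>>C[CH:9]=[O:6].COC(OC)[C@@H:5](C(F)F)[OH:7]`, C9 of the alcohol carries a methyl group, a hydrogen H9 and the hydroxyl oxygen O6, and O6 carries H6. C5 is a carbonyl carbon, double-bonded to O7; it carries a difluoromethyl group and a carbon with two methoxy groups. H9 passes from C9 to C5 and H6 passes from O6 to O7. Thus H9-C5 and H6-O7 form, while H9-C9 and O6-H6 break. C9-O6 gains double-bond character and C5-O7 drops to a single bond. The step drawn here, read from left to right, is an uncatalysed transfer of two hydrogens from an alcohol to a carbonyl group.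

How high is the saddle point of this step? How does that height depend on the kind of energy quoted, and from where is it counted?

Energies are given in electronic energy at ωB97M-V/def2-TZVP//B3LYP-D3(BJ)/def2-SVP in the gas phase and a barrier is counted from the separated molecules, unless something else is named. On this convention the calculation places the saddle point at a barrier of 22.6 kcal/mol at ωB97M-V/def2-TZVP//B3LYP-D3(BJ)/def2-SVP in the gas phase, in electronic energy, above the separated molecules.

Now the kinds of energy, one after the other. Zero-point energy enters with a barrier of 19.8 kcal/mol at ωB97M-V/def2-TZVP//B3LYP-D3(BJ)/def2-SVP in the gas phase, in electronic energy with zero-point energy, above the separated molecules. The enthalpy of activation is the enthalpy difference between the transition state and the starting point of the count. For this step the computed value is a barrier of 19.1 kcal/mol at ωB97M-V/def2-TZVP//B3LYP-D3(BJ)/def2-SVP in the gas phase, in enthalpy, above the separated molecules. Free energy comes next, with a barrier of 32.0 kcal/mol at ωB97M-V/def2-TZVP//B3LYP-D3(BJ)/def2-SVP in the gas phase, in free energy (harmonic, 1 atm), above the separated molecules. The treatment of the low modes then gives a barrier of 32.8 kcal/mol at ωB97M-V/def2-TZVP//B3LYP-D3(BJ)/def2-SVP in the gas phase, in free energy (low modes after Grimme, 1 atm), above the separated molecules. A change of standard state remains, and for the harmonic treatment the calculation has a barrier of 30.1 kcal/mol at ωB97M-V/def2-TZVP//B3LYP-D3(BJ)/def2-SVP in the gas phase, in free energy (harmonic, 1 M), above the separated molecules. With the low modes treated as before, the entry is a barrier of 31.0 kcal/mol at ωB97M-V/def2-TZVP//B3LYP-D3(BJ)/def2-SVP in the gas phase, in free energy (low modes after Grimme, 1 M), above the separated molecules.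

Does the count begin at the separated molecules, or at the complex that they form? The same saddle point also stands at a barrier of 29.0 kcal/mol at ωB97M-V/def2-TZVP//B3LYP-D3(BJ)/def2-SVP in the gas phase, in electronic energy, above the complex of the two partners. In the free energy with treated low modes, the calculation has a barrier of 26.4 kcal/mol at ωB97M-V/def2-TZVP//B3LYP-D3(BJ)/def2-SVP in the gas phase, in free energy (low modes after Grimme, 1 atm), above the complex of the two partners. Counted from the complex of the two partners the barrier in electronic energy at B3LYP-D3(BJ)/def2-SVP in the gas phase is 10.6 kcal/mol higher than counted from the separated molecules. One caution: in a basis of this size each partner borrows the other's basis functions once the two are close, which lowers the complex and the transition state by a few kcal/mol against the separated molecules (basis-set superposition).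

Where does the step lead? The path ends with a reaction energy of -5.7 kcal/mol at B3LYP-D3(BJ)/def2-SVP in the gas phase, in electronic energy, between the minima at the two ends of the path. The step has a reaction energy of -6.5 kcal/mol at ωB97M-V/def2-TZVP//B3LYP-D3(BJ)/def2-SVP in the gas phase, in electronic energy, between the minima at the two ends of the path.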